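Student: For the step `COC(=O)[C:6]1=[C:7](c2ccccc2)[CH2:9][N:1]=[N:3][CH2:8]1>>COC(=O)[C:6]([C:7](c1ccccc1)=[CH2:9])=[CH2:8].[N:1]#[N:3]`, how high is the barrier, and what does the transition state look like?

Tutor: Seeing only these structures, the forecaster thought that the ring would open by breaking both carbon-nitrogen single bonds at once. Let us give the step its name and then read the drawing slowly. As drawn, from left to right, this step is a retro-Diels-Alder loss of dinitrogen from a 3,6-dihydropyridazine to a diene.

The ring as drawn has six members. Walk around it: C6 is double-bonded to C7, C7 is joined to C9, C9 to N1, N1 is double-bonded to N3, N3 is joined to C8, and C8 closes back onto C6. C6 carries the ester group and C7 carries the phenyl group, while C8 and C9 are the two methylene carbons of the ring. Two bonds break, C9-N1 and C8-N3. In the drawn product C9-C7 rises to a double bond, C6-C8 rises to a double bond, and C7-C6 drops to a single bond. The two nitrogens leave as a molecule of their own, joined by a triple bond.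

Now follow the forecast. The forecaster reasoned that the nitrogen-nitrogen double bond would become a triple bond and that the carbon skeleton would gain full conjugation, so the step should be strongly exothermic. It reasoned that six electrons would reorganise in a cyclic array and that this should make the loss of nitrogen easy. The forecaster expected the ester group and the phenyl group to have a secondary influence and to lower the barrier slightly. The forecaster reasoned that C9-N1 would gain more from incipient conjugation with the phenyl-bearing carbon, so that C8-N3 should be the shorter of the two at the saddle point. The forecaster guessed a height for the barrier and a length for each breaking bond. The forecaster concluded that the transition state would be central.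

Let us take the calculation one question at a time. What kind of path connects the two ends? The path has a single stage. The saddle point on it has a single imaginary frequency of 488i cm-1.

How far apart are the atoms at that point? The ring of the reactant has C9-N1 at 1.51 Å at the reactant end of the path, and the saddle point has C9-N1 at 1.95 Å at the transition state. The forecast of 2.12 Å for C9-N1 is 0.17 Å longer than the calculated value. The other breaking bond begins with C8-N3 at 1.49 Å at the reactant end of the path and stands at the saddle point with C8-N3 at 1.73 Å at the transition state. The forecast of 2.05 Å for C8-N3 is 0.32 Å longer than the calculated value.

Distances are one measure, and bond orders are another. By bond order is meant the Wiberg bond order in the IAO basis, by charge the IAO charge, at B3LYP-D3(BJ)/def2-SVP. The saddle point has a bond order of 0.51 for C9-N1 at the transition state and a bond order of 0.65 for C8-N3. Between the two nitrogens it has a bond order of 2.37 for N3-N1. In the carbon skeleton there stand a bond order of 1.32 for C9-C7, a bond order of 1.22 for C6-C8 and a bond order of 1.44 for C7-C6. C9-N1 has made 46% of its change in bond order, and C8-N3 has made 33% of its change in bond order. The two breaking bonds have made 40% of their change in bond order on average. As for the look of the saddle point, the blind forecast that the transition state would be central does not hold: the transition state is early.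

That leaves the energy, the other half of your question. Energies are given in electronic energy at ωB97M-V/def2-TZVP//B3LYP-D3(BJ)/def2-SVP in the gas phase, unless something else is named, and a barrier is counted from the minimum at the reactant end of the path. The step as a whole comes with a reaction energy of -37.2 kcal/mol in electronic energy between the minima at the two ends of the path at ωB97M-V/def2-TZVP//B3LYP-D3(BJ)/def2-SVP in the gas phase. Now the climb itself, level by level. The barrier in electronic energy above the minimum at the reactant end of the path in the gas phase, always with the saddle point and the minima on both sides as optimised at B3LYP-D3(BJ)/def2-SVP, comes to 10.3 kcal/mol at B3LYP-D3(BJ)/def2-SVP, 8.4 kcal/mol at B3LYP-D3(BJ)/def2-TZVP, 11.9 kcal/mol at M06-2X/def2-TZVP, 14.4 kcal/mol at PBE0-D3(BJ)/def2-SVP and 12.9 kcal/mol at ωB97M-V/def2-TZVP. The blind forecast of 27.0 kcal/mol for the barrier in electronic energy above the minimum at the reactant end of the path at ωB97M-V/def2-TZVP//B3LYP-D3(BJ)/def2-SVP in the gas phase lies 14.1 kcal/mol over the calculated value.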